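On seeing the two structures, the forecaster thought of a dipole adding across a double bond held in a three-membered ring. The forecaster pictured both new bonds as partly made at one saddle point. The small ring's alkene should be an eager taker of a dipole, the forecaster argued, and the barrier should therefore be low. The forecaster reasoned that the phenyl group would stabilise the dipole and push the barrier up somewhat, and it reasoned that the same group would spread charge at the saddle point. For the lengths, the forecaster assumed that the carbon end of the dipole carries the greater share of the frontier orbital. The carbon-carbon contact was therefore expected to be the shorter of the two, and the nitrogen-carbon contact was expected to be the longer. A low barrier and a strong release of energy on ring closure should, in the forecaster's view, put the saddle point early.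

What must be settled before any number is of use? Who is who: partner A is `[N-:4]=[N+:3]=[CH:2]c1ccccc1`, which bears C2, N3 and N4, and partner B is `[CH:6]1=[CH:1]C1`, which bears C1 and C6. As drawn, the reaction is `c1ccc([CH:2]=[N+:3]=[N-:4])cc1.C1[CH:1]=[CH:6]1>>c1ccc([C@@H:2]2[N:3]=[N:4][C@@H:6]3C[C@H:1]23)cc1`. C2-C1 forms and N4-C6 forms, and the product `c1ccc([C@@H]2N=N[C@@H]3C[C@@H]32)cc1` carries a new ring of five atoms joined to the three-membered one. At the transition state the reacting atoms likewise form a ring of five atoms.

How long are the two contacts at that point? The optimised saddle point has C2-C1 at 2.32 Å at the transition state. On this carbon-carbon distance, the forecast of 2.25 Å for C2-C1 came out 0.07 Å too short, which counts as a hit. The other contact is N4-C6 at 2.35 Å. The forecast of 2.45 Å for N4-C6 came out 0.10 Å too long, which counts as a hit. For scale, the path ends with C2-C1 at 1.53 Å at the product end of the path and N4-C6 at 1.46 Å.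

A length says nothing of energy, and an energy says nothing until its convention is fixed. Here the level is M06-2X/def2-TZVP//B3LYP-D3(BJ)/def2-SVP in the gas phase and the energies are given in electronic energy, unless something else is named; a barrier is counted from the complex of the two partners. How high is the climb, then? In the calculation it comes out as a barrier of 14.1 kcal/mol in electronic energy above the complex of the two partners at M06-2X/def2-TZVP//B3LYP-D3(BJ)/def2-SVP in the gas phase. Set against that figure, the blind forecast of 9.0 kcal/mol for the barrier in electronic energy above the complex of the two partners at M06-2X/def2-TZVP//B3LYP-D3(BJ)/def2-SVP in the gas phase came out 5.1 kcal/mol too low. Beyond the saddle point the computed path shows a -53.3 kcal/mol reaction energy in electronic energy between the minima at the two ends of the path at M06-2X/def2-TZVP//B3LYP-D3(BJ)/def2-SVP in the gas phase.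

What does the climb consist of? One way to ask is to split it between the two molecules: the 13.7 kcal/mol of electronic energy to distort partner A, the 5.5 kcal/mol of electronic energy to distort partner B and the electronic interaction energy of -12.9 kcal/mol between them add up to the barrier of 6.3 kcal/mol in electronic energy above the separated molecules at B3LYP-D3(BJ)/def2-SVP in the gas phase.

Where on the way from reactants to product does the saddle point stand? That needs a measure of bonding, and the charges are IAO charges and the bond orders are of Wiberg's kind, in the IAO basis, at B3LYP-D3(BJ)/def2-SVP. By that measure C2-C1 stands at 26% of its change in bond order at the transition state, and N4-C6 stands at 23% of its change in bond order. The old bonds can be asked as well: the calculation finds C1-C6 with a bond order of 1.64 and C2-N3 with a bond order of 1.28. As to the place of the saddle point, the blind forecast that the transition state would be early holds: this is an early transition state.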